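Start with the two bonds that have to change in `CC/[CH:8]=[CH:1]/[CH2:7][O:4][C:6](SC)=[S:2]>>CC[C@H:8]([CH:1]=[CH2:7])[S:2][C:6](SC)=[O:4]`: S2-C8 forms and O4-C7 breaks. The step drawn here, read from left to right, is a [3,3] rearrangement of an O-allylic thiono compound to the S-allylic thiolo compound, drawn as one step.

Now read along the chain of the reactant. O4 joins C7 to C6, C6 carries S2 through a double bond, and the methylsulfanyl group also stands on C6. C7 is joined to C1, and C1 is double-bonded to C8, which carries the ethyl group. What else must change? C6-O4 rises to a double bond, and S2-C6 drops to a single bond. At the other end of the chain, C7-C1 rises to a double bond, and C1-C8 drops to a single bond. Follow S2, C6, O4, C7, C1 and C8 round: at the saddle point these six atoms form a ring, and its shape is a boat.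

You have one saddle point here, and you can quote its barrier as several correct numbers. How high does it stand? And how does that figure move when you change the level on the same geometries? Let us fix the ground: here the level is ωB97M-V/def2-TZVP//B3LYP-D3(BJ)/def2-SVP in the gas phase, energies are told in electronic energy and a barrier is measured from the reactant at its lowest located minimum, save where something else is named. In the calculation, the step faces a barrier that comes to 29.7 kcal/mol above the reactant at its lowest located minimum, in electronic energy at ωB97M-V/def2-TZVP//B3LYP-D3(BJ)/def2-SVP in the gas phase.

Now keep the geometries and swap the level. On the geometries optimised at B3LYP-D3(BJ)/def2-SVP, the saddle point's and those of the minima on both sides, the barrier in electronic energy above the reactant at its lowest located minimum in the gas phase comes to 24.5 kcal/mol at B3LYP-D3(BJ)/def2-SVP, 25.9 kcal/mol at B3LYP/6-31G(d), 29.9 kcal/mol at M06-2X/6-311+G(d,p), 29.8 kcal/mol at ωB97X-D/def2-TZVP and 29.7 kcal/mol at ωB97M-V/def2-TZVP. What does each swap do, counted against the level that made the geometries? Going from B3LYP-D3(BJ)/def2-SVP to B3LYP/6-31G(d)//B3LYP-D3(BJ)/def2-SVP, in electronic energy in the gas phase, raises the barrier, counted from the reactant at its lowest located minimum, by 1.4 kcal/mol. And the next one? Going from B3LYP-D3(BJ)/def2-SVP to M06-2X/6-311+G(d,p)//B3LYP-D3(BJ)/def2-SVP, in electronic energy in the gas phase, raises the barrier, counted from the reactant at its lowest located minimum, by 5.4 kcal/mol. And the one after that? Going from B3LYP-D3(BJ)/def2-SVP to ωB97X-D/def2-TZVP//B3LYP-D3(BJ)/def2-SVP, in electronic energy in the gas phase, raises the barrier, counted from the reactant at its lowest located minimum, by 5.3 kcal/mol.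

Where does the step lead? The path ends with a -9.1 kcal/mol reaction energy between the minima at the two ends of the path, in electronic energy at B3LYP-D3(BJ)/def2-SVP in the gas phase. The same path ends with a -10.9 kcal/mol reaction energy between the minima at the two ends of the path, in electronic energy at ωB97M-V/def2-TZVP//B3LYP-D3(BJ)/def2-SVP in the gas phase.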